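Bonds to make and break in `c1ccc([N-:5][N+:6]#[CH:4])cc1.COB(OC)[C:8]#[CH:2]>>COB(OC)[c:8]1[cH:4][n:6][n:5](-c2ccccc2)[cH:2]1`: C4-C8 and N5-C2 form, and no bond breaks. The step drawn here, read from left to right, is a 1,3-dipolar cycloaddition of a nitrile imine to an alkyne.

Start with the nitrile imine. Its chain runs C4, N6, N5. C4 carries one hydrogen and a triple bond to N6; N6 has the formal plus charge, N5 the formal minus, and N6-N5 is a single bond as drawn. N5 also carries an unsubstituted phenyl ring. The two ends of the chain are C4 and N5, and those are the atoms that pick up new partners.

The alkyne is terminal. C2 carries one hydrogen, C8 carries a boron atom, and that boron holds two methoxy groups through their oxygens. C8-C2 is a triple bond as drawn.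

New in the product is a five-membered ring with two adjacent nitrogens, closed through C4-C8 and N5-C2. The boron group ends up on the ring carbon C8, which now has C4 and C2 as its ring neighbours, and the phenyl-bearing N5 is now bonded to C2. C4-N6 and C8-C2, triple as drawn in the reactants, are ring bonds in the product, and the formal charges on N6 and N5 are gone.

On geometries from B3LYP-D3(BJ)/def2-SVP throughout: electronic energies in the gas phase, with barriers from the separated molecules. 10.2 kcal/mol at B3LYP/def2-SVP, 3.2 kcal/mol at B3LYP-D3(BJ)/def2-SVP: this step's barrier moves by -7.0 kcal/mol between the two. The class's own record, 112 steps computed alike: a median move of -6.0 kcal/mol, eight of ten from -7.6 kcal/mol to -4.8 kcal/mol: this step lies inside that span. For a next step of this class computed alike, add the class's median to its barrier at B3LYP/def2-SVP and allow 1.6 kcal/mol either way for the barrier at B3LYP-D3(BJ)/def2-SVP: of the steps counted, eight of ten or more bear that out. This step itself: 10.2 kcal/mol at B3LYP/def2-SVP against 3.2 kcal/mol at B3LYP-D3(BJ)/def2-SVP, 7.0 kcal/mol apart; with the median added 4.2 kcal/mol, 1.0 kcal/mol apart: within the allowance. This step is not among the 112 steps counted.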